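`Clc1cccc(-c2ccc[c:5]([N:9]=[N+:7]=[N-:3])[n:2]2)c1>>Clc1cccc(-c2ccc[c:5]3[n:9][n:7][n:3][n:2]23)c1`

`c1cc(-c2ccoc2)[n:2][c:5]([N:9]=[N+:7]=[N-:3])c1>>c1cc(-c2ccoc2)[n:2]2[n:3][n:7][n:9][c:5]2c1`

Each of the two reactions drawn here, read from left to right, is an azide-tetrazole ring closure.

The single change between the two structures is the aryl group on the pyridine ring: the 3-chlorophenyl member carries a phenyl ring with a chlorine atom meta to the bond that joins it to the pyridine, and the 3-furyl member carries a furan ring joined through a carbon one atom removed from the ring oxygen. The rest of the two molecules is drawn alike. Each reactant is an azidopyridine. The ring nitrogen N2 is bonded to the ring carbon C5, and C5 bears the azide chain: N9 is attached to C5, N7 is the central nitrogen, and N3 stands at the end of the chain. As drawn, N7 holds a formal positive charge and N3 a formal negative one. In both members the chain end bends back onto the ring nitrogen: the N2-N3 bond forms, and no bond is drawn as breaking. C5-N9 gains double-bond character in the drawn product. The changed group stands on neither N2 nor C5. It is attached to the other ring carbon bonded to N2, an unlabelled atom, which places it next to an atom that gains a bond. Each product is drawn without formal charges and holds a five-membered tetrazole ring fused to the six-membered pyridine ring, with the aryl group still on its carbon.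

No lower barrier is named where the two lie within 1.0 kcal/mol; a barrier means, for both members, the height above the reactant at its lowest located minimum; the barriers are told in electronic energy, all of them at B3LYP-D3(BJ)/def2-SVP; each structure is the one optimised in the gas phase, and the solvent model is laid on it by a single point.

In the gas phase the calculation gives 20.9 kcal/mol for the 3-chlorophenyl member and 19.6 kcal/mol for the 3-furyl member; the 3-furyl member's is the lower by 1.3 kcal/mol.

In a conductor-like polarizable continuum model of acetonitrile, the 3-chlorophenyl member has a barrier of 19.6 kcal/mol and the 3-furyl member one of 18.7 kcal/mol; at 0.9 kcal/mol apart the two are too close to call.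

The 3-chlorophenyl member's barrier moves by -1.3 kcal/mol from the gas phase to the conductor-like model of acetonitrile, the 3-furyl member's by -0.9 kcal/mol: the gap (the 3-furyl member's barrier less the 3-chlorophenyl member's) goes from -1.3 kcal/mol to -0.9 kcal/mol and so moves by 0.4 kcal/mol.

With 424 pairs of 368 reactions of this class counted, a single barrier moves by a median of 1.0 kcal/mol, the gap of a pair by a median of 0.3 kcal/mol, signs left aside; eight of ten gaps keep within 0.5 kcal/mol; among the 82 pairs with a called gap in the gas phase the order is the same in the conductor-like model of acetonitrile for 59, the other way round for none and too close to call for 23; this pair is among those counted.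

As for a further pair of this class, carry the gap over from the gas phase to the conductor-like model of acetonitrile unchanged and allow 0.5 kcal/mol, which covers eight cases of ten; a single barrier is another matter: its median move, 1.0 kcal/mol, is at least twice the gap's, 0.3 kcal/mol; these numbers are on the change of medium alone, not on how true the continuum model is.

Worked on this pair: a move of 0.4 kcal/mol, within the 0.5 kcal/mol that eight of ten keep; the 3-furyl member has the lower barrier in the gas phase; in the conductor-like model of acetonitrile the two are too close to call.

How often such an estimate holds was counted on some computed cases of the class; for further cases it may hold less often.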